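`C[n:7]1[n:8][n:5][c:3](-c2ccc([N+](=O)[O-])cc2)[n:1]1`

Which bonds, C3-N5 and N7-N8 among them, have to be made and broken in `C[n:7]1[n:8][n:5][c:3](-c2ccc([N+](=O)[O-])cc2)[n:1]1>>C[N-:7][N+:1]#[C:3]c1ccc([N+](=O)[O-])cc1.[N:8]#[N:5]`?

As drawn, from left to right, this step is a loss of dinitrogen from a 2-substituted tetrazole to a nitrile imine.

Two bonds break as drawn, C3-N5 and N7-N8, and each of them belongs to the ring of the reactant. That ring has five members: four nitrogens and one carbon. It carries no formal charge. C3 is its carbon and bears a para-nitrophenyl group; N7 is the nitrogen that bears a methyl group. Cutting C3-N5 and N7-N8 opens the ring at two places and divides its atoms into a pair and a trio. The pair is N8 and N5, which stood next to each other between N7 and C3. They leave as dinitrogen, a neutral molecule of two atoms. The trio N7, N1 and C3 is the open chain of the nitrile imine. Each end of that chain has lost a ring bond: C3 the one to N5, N7 the one to N8. N7 carries the negative formal charge of the chain, while N1 carries the positive one. No two atoms that stood apart in the reactant are joined on the product side; the triple bonds drawn at C3-N1 and N8-N5 are what the product side has new.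

In this class one molecule becomes two; everything here is at B3LYP-D3(BJ)/def2-SVP in the gas phase, the geometries and harmonic frequencies too; each reaction energy is the difference between the separate, relaxed molecules of the two sides: what the product side has, less what the reactant side has. This step's reaction energy is 27.9 kcal/mol in electronic energy and 22.4 kcal/mol with zero-point energy: a correction of -5.5 kcal/mol. Every vibration keeps some energy even at absolute zero, its zero-point energy; one molecule ends as two, so some vibrations have turned into free motion, and the product side holds less zero-point energy. Taking every class together, over 8,144 computed steps in which one molecule becomes two, none larger than 24 non-hydrogen atoms, the middle one of the corrections is -3.8 kcal/mol; four in five stay between -5.0 kcal/mol and -2.4 kcal/mol; where no class is known, take 3.8 kcal/mol off the electronic reaction energy and keep a margin of 1.4 kcal/mol. In this class by itself 274 steps are counted: a median correction of -5.2 kcal/mol, with four in five from -5.4 kcal/mol to -4.8 kcal/mol; this step lies under that range. The class's rule gives a further step's reaction energy with zero-point energy as its electronic reaction energy less 5.2 kcal/mol, give or take 0.4 kcal/mol, as far as that range reaches from the median; what the margin covers is the correction's spread, not the error of a reaction energy. On this step the coarser rule gives 24.1 kcal/mol against 22.4 kcal/mol computed: 1.7 kcal/mol apart, outside the coarser rule's margin of 1.4 kcal/mol. Worked with the class's median, 27.9 kcal/mol less 5.2 kcal/mol comes to 22.7 kcal/mol, 0.3 kcal/mol from the computed 22.4 kcal/mol, inside the class's margin of 0.4 kcal/mol; the nearer estimate is the class's; since the class's margin is the longer side of the class's range, a step beyond the end nearer the median can still lie inside that margin.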